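The bonds to be made and broken can be read from the labelled reaction `Fc1ccc([N:6]=[N+:4]=[N-:3])cc1.C/[CH:5]=[CH:2]\[N+](=O)[O-]>>C[C@@H:5]1[N:3]=[N:4][N:6](c2ccc(F)cc2)[C@@H:2]1[N+](=O)[O-]`. Two bonds form, N6-C2 and N3-C5. As drawn, no bond breaks outright: C2-C5 drops to a single bond, and N6-N4 drops to a single bond. N3-N4 is drawn double on both sides. As drawn, from left to right, this step is a 1,3-dipolar cycloaddition of an azide to an alkene.

The structures place the partners of each new bond. N6 is the azide nitrogen that carries the fluorine-bearing aryl ring, and N3 is the terminal azide nitrogen. C2 carries the nitro group, and C5 carries the methyl group. The product `C[C@@H]1N=NN(c2ccc(F)cc2)[C@@H]1[N+](=O)[O-]` contains a five-membered ring of three nitrogens and two carbons. At the saddle point, the reacting atoms form a ring of five atoms.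

The saddle point and the minima on both sides were optimised at B3LYP-D3(BJ)/def2-SVP. Every other level discussed here is a single point on those geometries. This case therefore isolates a narrow question: with the structures held as they are, how far does the barrier differ from level to level? And what does the reaction energy come to at each level?

For the energies that now enter, unless the sentence names something else, read every energy as electronic energy at B3LYP-D3(BJ)/def2-SVP in the gas phase and every barrier as measured from the separated molecules. Two of the four other levels share the basis set of the geometry's own level, and they come first. Here, from B3LYP-D3(BJ)/def2-SVP to B3LYP/def2-SVP//B3LYP-D3(BJ)/def2-SVP the barrier, counted from the separated molecules, rises by 8.9 kcal/mol; both barriers are in electronic energy in the gas phase. Turning to the next level, from B3LYP-D3(BJ)/def2-SVP to ωB97X-D/def2-SVP//B3LYP-D3(BJ)/def2-SVP the barrier, counted from the separated molecules, rises by 4.6 kcal/mol; both barriers are in electronic energy in the gas phase.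

The remaining two levels use a different basis set. For the first of them, from B3LYP-D3(BJ)/def2-SVP to PBE0-D3(BJ)/def2-TZVP//B3LYP-D3(BJ)/def2-SVP the barrier, counted from the separated molecules, rises by 3.3 kcal/mol; both barriers are in electronic energy in the gas phase. For the last, from B3LYP-D3(BJ)/def2-SVP to ωB97M-V/def2-TZVP//B3LYP-D3(BJ)/def2-SVP the barrier, counted from the separated molecules, rises by 6.4 kcal/mol; both barriers are in electronic energy in the gas phase.

The barriers themselves can now be set out in the same sequence. The geometry's own level gives an 11.7 kcal/mol barrier above the separated molecules, in electronic energy at B3LYP-D3(BJ)/def2-SVP in the gas phase. The first single point gives a 20.6 kcal/mol barrier above the separated molecules, in electronic energy at B3LYP/def2-SVP//B3LYP-D3(BJ)/def2-SVP in the gas phase. Next in the sequence comes a 16.3 kcal/mol barrier above the separated molecules, in electronic energy at ωB97X-D/def2-SVP//B3LYP-D3(BJ)/def2-SVP in the gas phase. The calculation then has a 15.0 kcal/mol barrier above the separated molecules, in electronic energy at PBE0-D3(BJ)/def2-TZVP//B3LYP-D3(BJ)/def2-SVP in the gas phase. The sequence closes with an 18.1 kcal/mol barrier above the separated molecules, in electronic energy at ωB97M-V/def2-TZVP//B3LYP-D3(BJ)/def2-SVP in the gas phase.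

Now the reaction energies, for the same product and the same sequence of levels. The geometry's own level gives a reaction energy of -29.6 kcal/mol between the separate, relaxed molecules of the two sides, in electronic energy at B3LYP-D3(BJ)/def2-SVP in the gas phase. The first single point gives a reaction energy of -21.5 kcal/mol between the separate, relaxed molecules of the two sides, in electronic energy at B3LYP/def2-SVP//B3LYP-D3(BJ)/def2-SVP in the gas phase. Next in the sequence comes a reaction energy of -36.6 kcal/mol between the separate, relaxed molecules of the two sides, in electronic energy at ωB97X-D/def2-SVP//B3LYP-D3(BJ)/def2-SVP in the gas phase. The calculation then has a reaction energy of -31.9 kcal/mol between the separate, relaxed molecules of the two sides, in electronic energy at PBE0-D3(BJ)/def2-TZVP//B3LYP-D3(BJ)/def2-SVP in the gas phase. The sequence closes with a reaction energy of -33.6 kcal/mol between the separate, relaxed molecules of the two sides, in electronic energy at ωB97M-V/def2-TZVP//B3LYP-D3(BJ)/def2-SVP in the gas phase.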